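`F/[CH:9]=[CH:7]/[CH:3]=[CH2:4].Clc1ccccc1[CH:8]=[O:1]`

I start with what stays the same. Both reactions use the same diene, `F/[CH:9]=[CH:7]/[CH:3]=[CH2:4]`, with a fluorine on C9 and a methylene end at C4. Both also use an aldehyde, with C8 doubly bonded to O1. I write one reaction out: `F/[CH:9]=[CH:7]/[CH:3]=[CH2:4].Clc1ccccc1[CH:8]=[O:1]>>F[C@@H:9]1[CH:7]=[CH:3][CH2:4][C@H:8](c2ccccc2Cl)[O:1]1`. C4-C8 forms. C9-O1 forms. A six-membered ring closes, and it holds O1, C9, C7, C3, C4 and C8. C3-C7 rises to a double bond. C4-C3 drops to a single bond, C7-C9 drops to a single bond, and C8-O1 drops to a single bond.

Now the one change. The aryl group on C8 is 2-chlorophenyl in one reaction and 3,5-difluorophenyl in the other, whose aldehyde is `Fc1cc(F)cc([CH:8]=[O:1])c1`. That group sits directly on a reacting atom: C8 is one end of the new bond C4-C8. What does this swap do to the barrier? What does it do to the transition state?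

I need energies now, and the level is ωB97M-V/def2-TZVP//B3LYP-D3(BJ)/def2-SVP in the gas phase, the energies are given in electronic energy and a barrier is counted from the separated molecules, unless something else is named. The calculation gives a 19.5 kcal/mol barrier in electronic energy above the separated molecules at ωB97M-V/def2-TZVP//B3LYP-D3(BJ)/def2-SVP in the gas phase for the 2-chlorophenyl member. Beside it stands a 20.5 kcal/mol barrier in electronic energy above the separated molecules at ωB97M-V/def2-TZVP//B3LYP-D3(BJ)/def2-SVP in the gas phase for the 3,5-difluorophenyl member. The barrier in electronic energy above the separated molecules at ωB97M-V/def2-TZVP//B3LYP-D3(BJ)/def2-SVP in the gas phase of the 3,5-difluorophenyl member lies 1.1 kcal/mol above that of the 2-chlorophenyl member.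

On to the transition states. In the 2-chlorophenyl member the reacting atoms form a ring of six atoms, endo. In the 3,5-difluorophenyl member they form a ring of six atoms, endo as well. The group stands on C8. The next bond to ask about is C4-C8, then C9-O1.

For this I need one more convention: the charges are IAO charges and the bond orders are of Wiberg's kind, in the IAO basis, at B3LYP-D3(BJ)/def2-SVP. How far has each of these bonds come in each member? What charges sit on C4, C9, C8 and O1? The two members are about the same in the share of its change in bond order that C4-C8 has made, the share of its change in bond order that C9-O1 has made, the charge on C4, the charge on C9, the charge on C8 and the charge on O1, all at the transition state. And the position of the saddle point on the path? The transition state is central in both members.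

Where does the step end? The reaction energy in electronic energy between the separate, relaxed molecules of the two sides at ωB97M-V/def2-TZVP//B3LYP-D3(BJ)/def2-SVP in the gas phase for the 2-chlorophenyl member, -30.9 kcal/mol, and that for the 3,5-difluorophenyl member, -30.1 kcal/mol, are about the same.

One check remains, the barrier at the level of the geometry: the barrier in electronic energy above the separated molecules at B3LYP-D3(BJ)/def2-SVP in the gas phase for the 3,5-difluorophenyl member, 15.9 kcal/mol, is higher than that for the 2-chlorophenyl member, 14.4 kcal/mol.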